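How high is the barrier of this step, and how much does that number depend on the level of theory?

Let us begin with the two molecules as drawn: `FC(F)[CH2:4][OH:7].FC(F)[C:5](C1CCCC1)=[O:1]>>FC(F)[CH:4]=[O:7].FC(F)[C@@H:5](C1CCCC1)[OH:1]`. On the left, C4 carries O7 and H4, O7 carries H7, and a difluoromethyl group stands next to C4. In the other molecule, C5 carries O1 as a carbonyl oxygen. Two groups sit on C5: a second difluoromethyl group and a five-membered carbon ring. Now read across the arrow. H4-C4 breaks and H4-C5 forms. O7-H7 breaks and H7-O1 forms. C5-O1 drops to a single bond, and C4-O7 rises to a double bond. All four of the drawn changes to hydrogen belong to the same step.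

As drawn, from left to right, this step is an uncatalysed transfer of two hydrogens from an alcohol to a carbonyl group.

The saddle point and the minima on both sides were optimised at B3LYP-D3(BJ)/def2-SVP in the gas phase, and every other level here is a single point on those geometries. That leaves three open questions. How high is the saddle point at each level? Where do the products stand against the reactants? How far does each single point lie from the geometry's own level?

Unless the sentence names something else, read every energy as electronic energy at B3LYP-D3(BJ)/def2-SVP in the gas phase and every barrier as measured from the separated molecules. Our reference is a barrier that comes to 20.9 kcal/mol in electronic energy above the separated molecules at B3LYP-D3(BJ)/def2-SVP in the gas phase. For the same saddle point, the calculation then offers a barrier that comes to 30.9 kcal/mol in electronic energy above the separated molecules at B3LYP/6-31G(d)//B3LYP-D3(BJ)/def2-SVP in the gas phase. Moving to another basis set, we meet a barrier that comes to 28.0 kcal/mol in electronic energy above the separated molecules at B3LYP-D3(BJ)/def2-TZVP//B3LYP-D3(BJ)/def2-SVP in the gas phase. A new name enters with a barrier that comes to 24.0 kcal/mol in electronic energy above the separated molecules at ωB97X-D/def2-SVP//B3LYP-D3(BJ)/def2-SVP in the gas phase. Its partner on the other basis set has a barrier that comes to 29.7 kcal/mol in electronic energy above the separated molecules at ωB97X-D/def2-TZVP//B3LYP-D3(BJ)/def2-SVP in the gas phase. That leaves a barrier that comes to 29.9 kcal/mol in electronic energy above the separated molecules at M06-2X/def2-TZVP//B3LYP-D3(BJ)/def2-SVP in the gas phase.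

Now the other end of the path, taken in the same order. The reference here is a reaction energy that comes to 5.7 kcal/mol in electronic energy between the separate, relaxed molecules of the two sides at B3LYP-D3(BJ)/def2-SVP in the gas phase. Next comes a reaction energy that comes to 7.0 kcal/mol in electronic energy between the separate, relaxed molecules of the two sides at B3LYP/6-31G(d)//B3LYP-D3(BJ)/def2-SVP in the gas phase. The following entry is a reaction energy that comes to 5.9 kcal/mol in electronic energy between the separate, relaxed molecules of the two sides at B3LYP-D3(BJ)/def2-TZVP//B3LYP-D3(BJ)/def2-SVP in the gas phase. With the new name we reach a reaction energy that comes to 5.3 kcal/mol in electronic energy between the separate, relaxed molecules of the two sides at ωB97X-D/def2-SVP//B3LYP-D3(BJ)/def2-SVP in the gas phase. Its partner has a reaction energy that comes to 5.2 kcal/mol in electronic energy between the separate, relaxed molecules of the two sides at ωB97X-D/def2-TZVP//B3LYP-D3(BJ)/def2-SVP in the gas phase. That leaves a reaction energy that comes to 5.2 kcal/mol in electronic energy between the separate, relaxed molecules of the two sides at M06-2X/def2-TZVP//B3LYP-D3(BJ)/def2-SVP in the gas phase.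

So to the third question, how far each barrier lies from the reference. Going through the levels once again, set against B3LYP-D3(BJ)/def2-SVP, B3LYP/6-31G(d)//B3LYP-D3(BJ)/def2-SVP raises the barrier, counted from the separated molecules, by 10.0 kcal/mol; both barriers are in electronic energy in the gas phase. For the next single point, set against B3LYP-D3(BJ)/def2-SVP, B3LYP-D3(BJ)/def2-TZVP//B3LYP-D3(BJ)/def2-SVP raises the barrier, counted from the separated molecules, by 7.1 kcal/mol; both barriers are in electronic energy in the gas phase. Turning to the new name, set against B3LYP-D3(BJ)/def2-SVP, ωB97X-D/def2-SVP//B3LYP-D3(BJ)/def2-SVP raises the barrier, counted from the separated molecules, by 3.1 kcal/mol; both barriers are in electronic energy in the gas phase. On its other basis set, set against B3LYP-D3(BJ)/def2-SVP, ωB97X-D/def2-TZVP//B3LYP-D3(BJ)/def2-SVP raises the barrier, counted from the separated molecules, by 8.8 kcal/mol; both barriers are in electronic energy in the gas phase. Finally, set against B3LYP-D3(BJ)/def2-SVP, M06-2X/def2-TZVP//B3LYP-D3(BJ)/def2-SVP raises the barrier, counted from the separated molecules, by 9.0 kcal/mol; both barriers are in electronic energy in the gas phase.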